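A: Read the groups off the drawing: `C[Si](C)(C)CN1[CH2:5][CH:6]=[CH:2][CH2:7]1>>C[Si](C)(C)Cn1[cH:5][cH:6][cH:2][cH:7]1.[H][H]`.

B: What stands around the reacting atoms?

A: The ring has five atoms. Its nitrogen carries a trimethylsilylmethyl group. C5 and C7 both sit next to that nitrogen, with H5 on C5 and H7 on C7.

B: And on the far side of the ring?

A: C6 and C2, joined by the double bond of the reactant. The H5-H7 bond forms, while C5-H5 and C7-H7 break. C5-C6 and C2-C7 gain double-bond character, and C6-C2 drops to a single bond.

A: As drawn, from left to right, this step is a loss of dihydrogen from a five-membered ring (a 1,4-elimination across the ring).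

B: What would one reason from the structures alone?

A: The forecaster reasoned that the two carbon-hydrogen bonds would be largely broken at the saddle point. It expected the hydrogen-hydrogen bond to be only partly formed there. It thought the gain from the finished ring would not yet be available at that point.

B: And for the overall balance?

A: The forecaster reasoned that two carbon-hydrogen bonds would be traded for one hydrogen-hydrogen bond plus a new pi bond. It judged the gain from the finished ring to be moderate. It expected the product side to lie slightly below the reactant side.

B: Now the barrier itself.

A: Unless something else is named, an energy here is an electronic energy at ωB97M-V/def2-TZVP on geometries from B3LYP-D3(BJ)/def2-SVP in the gas phase, and a barrier is counted from the reactant at its lowest located minimum. The calculation gives a 47.4 kcal/mol barrier in electronic energy above the reactant at its lowest located minimum at ωB97M-V/def2-TZVP//B3LYP-D3(BJ)/def2-SVP in the gas phase. The blind forecast of 45.0 kcal/mol for the barrier in electronic energy above the reactant at its lowest located minimum at ωB97M-V/def2-TZVP//B3LYP-D3(BJ)/def2-SVP in the gas phase lies 2.4 kcal/mol under the calculated value.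

B: What if the count starts at the minimum on the reactant end of the path?

A: That starting point has a 47.4 kcal/mol barrier in electronic energy above the minimum at the reactant end of the path at ωB97M-V/def2-TZVP//B3LYP-D3(BJ)/def2-SVP in the gas phase.

B: How do other levels treat the same structures?

A: Keeping the structures of the saddle point and of the minima on both sides as B3LYP-D3(BJ)/def2-SVP gave them, the barrier in electronic energy above the reactant at its lowest located minimum in the gas phase is 45.1 kcal/mol at B3LYP-D3(BJ)/def2-SVP, 47.9 kcal/mol at B3LYP-D3(BJ)/6-31G(d), 44.3 kcal/mol at PBE0-D3(BJ)/def2-TZVP and 47.4 kcal/mol at ωB97M-V/def2-TZVP.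

B: And the shift with the smaller of the basis sets?

A: Going from B3LYP-D3(BJ)/def2-SVP to B3LYP-D3(BJ)/6-31G(d)//B3LYP-D3(BJ)/def2-SVP, in electronic energy in the gas phase, raises the barrier, counted from the reactant at its lowest located minimum, by 2.8 kcal/mol.

B: With the other functional?

A: Going from B3LYP-D3(BJ)/def2-SVP to PBE0-D3(BJ)/def2-TZVP//B3LYP-D3(BJ)/def2-SVP, in electronic energy in the gas phase, moves the barrier, counted from the reactant at its lowest located minimum, by 0.8 kcal/mol, which counts as about the same.

B: Where does the step lead?

A: The path has a reaction energy of 2.3 kcal/mol in electronic energy between the minima at the two ends of the path at ωB97M-V/def2-TZVP//B3LYP-D3(BJ)/def2-SVP in the gas phase. The same path also has a reaction energy of 0.1 kcal/mol in electronic energy between the minima at the two ends of the path at B3LYP-D3(BJ)/def2-SVP in the gas phase. The separated molecules have a reaction energy of 3.8 kcal/mol in electronic energy between the separate, relaxed molecules of the two sides at ωB97M-V/def2-TZVP//B3LYP-D3(BJ)/def2-SVP in the gas phase. The blind forecast of -3.0 kcal/mol for the reaction energy in electronic energy between the separate, relaxed molecules of the two sides at ωB97M-V/def2-TZVP//B3LYP-D3(BJ)/def2-SVP in the gas phase lies 6.8 kcal/mol under the calculated value.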